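Bonds to make and break, by label, in `Fc1c(F)c(F)c([C:6]#[N+:8][S-:5])c(F)c1F.C[C:4]#[C:7]CO>>C[c:4]1[c:6](-c2c(F)c(F)c(F)c(F)c2F)[n:8][s:5][c:7]1CO`. As drawn, from left to right, this step is a 1,3-dipolar cycloaddition of a nitrile sulfide to an alkyne.

Two bonds form: C6-C4 and S5-C7. No bond breaks outright. The two other bonds that change are C6-N8 and C4-C7, both drawn triple on the left.

One reactant, `Fc1c(F)c(F)c([C:6]#[N+:8][S-:5])c(F)c1F`, holds a chain of three atoms: C6, N8 and S5. C6 is triple-bonded to N8, N8 carries the formal plus charge, and S5 at the end of the chain carries the formal minus charge and bears no substituent. C6 also bears a pentafluorophenyl ring, a six-membered carbon ring with fluorine on five of its carbons and C6 on the sixth.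

The other reactant, `C[C:4]#[C:7]CO`, is an alkyne with the triple bond C4-C7 inside the carbon chain. C4 bears a methyl group and C7 a hydroxymethyl group, and neither alkyne carbon bears hydrogen. The hydroxyl group stands on the methylene carbon, and none of its bonds is among those that change.

The two ends of the three-atom chain, C6 and S5, each take one alkyne carbon: C6 pairs with C4, S5 with C7. This pairing places the aryl-bearing carbon beside the methyl-bearing carbon, and sulfur beside the carbon with the hydroxymethyl group.

The product, `C[c:4]1[c:6](-c2c(F)c(F)c(F)c(F)c2F)[n:8][s:5][c:7]1CO`, has a new five-membered ring of C4, C6, N8, S5 and C7, with sulfur and nitrogen as neighbours. C6-N8 and C4-C7 are now ring bonds, neither of them triple.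

Electronic energies in the gas phase, barriers from the separated molecules; both levels on geometries from B3LYP-D3(BJ)/def2-SVP. 15.9 kcal/mol at B3LYP/def2-SVP, 6.3 kcal/mol at B3LYP-D3(BJ)/def2-SVP: this step's barrier moves by -9.6 kcal/mol between the two. Among the 298 steps of its class computed alike the median move is -8.1 kcal/mol; between -10.0 kcal/mol and -6.1 kcal/mol lie eight of ten: this step lies inside that span. For a next step of this class computed alike: add the class's median to the barrier at B3LYP/def2-SVP and allow for 2.0 kcal/mol: so near the sum came to the barrier at B3LYP-D3(BJ)/def2-SVP in eight of ten or more of these steps. For this step too the sum came within the allowance: 7.8 kcal/mol, 1.5 kcal/mol from its barrier at B3LYP-D3(BJ)/def2-SVP.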